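Here is the reaction on the board: `C[C@@H:8]([NH:4]N)[CH2:9][OH:2]>>C[C@H:8]([OH:2])[CH2:9][NH:4]N`. The forecaster reasoned that two groups on neighbouring carbons were trading places in a double migration. Let us read the drawing slowly before we go on. On the left, C8 carries the methyl group and N4, and N4 carries the terminal amino group. C9 is a methylene end and carries O2, the hydroxyl oxygen. On the right, N4 is bonded to C9 and O2 is bonded to C8. Four bonds change: C9-N4 forms, C8-O2 forms, C9-O2 breaks and C8-N4 breaks.

Now we follow the forecaster's line of thought. The forecaster reasoned that both atoms would have to bridge the carbon-carbon bond at the same moment. The forecaster judged such a doubly bridged arrangement to be costly. It reasoned that oxygen and nitrogen would bridge poorly, being small atoms that hold their electrons tightly. It judged that neither the methyl group nor the terminal amino group would offer any real help. The forecaster expected the step to be close to neutral in energy. It reasoned that such a balanced step with a symmetric bridging pattern should have a central transition state. The forecaster expected each forming bond to be stretched beyond a normal single bond. It expected C9-N4 to be slightly longer than C8-O2, since it thought nitrogen a little larger.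

We turn to the calculation, and we begin with the height of the climb. What follows is electronic energy at M06-2X/def2-TZVP on geometries from B3LYP-D3(BJ)/def2-SVP in the gas phase wherever nothing else is named, with each barrier counted from the minimum at the reactant end of the path. The climb comes out as a barrier of 93.7 kcal/mol in electronic energy above the minimum at the reactant end of the path at M06-2X/def2-TZVP//B3LYP-D3(BJ)/def2-SVP in the gas phase. The blind forecast of 70.0 kcal/mol for the barrier in electronic energy above the minimum at the reactant end of the path at M06-2X/def2-TZVP//B3LYP-D3(BJ)/def2-SVP in the gas phase lies 23.7 kcal/mol under the calculated value.

What does the saddle point look like? At the transition state the reacting atoms form a ring of four atoms. The optimised structure carries a single imaginary frequency of 873i cm-1. We take the forming bonds one at a time. The new bond to nitrogen has C9-N4 measuring 1.73 Å at the transition state, against C9-N4 measuring 1.45 Å at the product end of the path. The blind forecast of 2.05 Å for C9-N4 at the transition state is 0.32 Å longer than the calculated value. The new bond to oxygen has C8-O2 measuring 2.17 Å, against C8-O2 measuring 1.42 Å at the product end of the path. The blind forecast of 1.95 Å for C8-O2 at the transition state is 0.22 Å shorter than the calculated value.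

Let us look at the breaking bonds as well. We start from C9-O2 measuring 1.41 Å at the reactant end of the path and C8-N4 measuring 1.46 Å. At the saddle point we find C9-O2 measuring 2.13 Å at the transition state and C8-N4 measuring 1.78 Å.

Lengths are one measure, and we can also count electrons between the atoms. By bond order is meant the Wiberg bond order in the IAO basis, by charge the IAO charge, at B3LYP-D3(BJ)/def2-SVP. The forming pair shows a bond order of 0.61 for C9-N4 at the transition state and a bond order of 0.23 for C8-O2. The breaking pair shows a bond order of 0.25 for C9-O2 and a bond order of 0.56 for C8-N4.

Next we look at the two atoms that change partners. For oxygen we have O2 with a charge of -0.53 e at the reactant end of the path and O2 with a charge of -0.85 e at the transition state. For nitrogen we have N4 with a charge of -0.31 e at the reactant end of the path and N4 with a charge of -0.27 e at the transition state.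

How far has each bond come? C9-N4 has covered 59% of the way to its product bond order, and C8-O2 has covered 21% of the way to its product bond order. C9-O2 has covered 77% of the way to its product bond order, and C8-N4 has covered 45% of the way to its product bond order. The four forming and breaking bonds have made 50% of their change in bond order on average. The blind forecast that the transition state would be central holds: the transition state is central.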